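Which bonds change in this step, and where does the shift of its computed barrier stand among the steps of its class?

In the reactant `C[S@:7](=O)[O:2][CH2:9][C:6]#[C:3]c1ccoc1`, the sulfur S7 carries a methyl group and an oxo oxygen and is joined through O2 to the methylene carbon C9. C9 is bonded to the alkyne carbon C6, and the other alkyne carbon, C3, bears a furan ring. The product is `C[S@:7](=O)(=[O:2])[C:3](c1ccoc1)=[C:6]=[CH2:9]`. 

The step drawn here, read from left to right, is a [2,3] rearrangement of a propargyl sulfinate to an allenyl sulfone.

C3-S7 forms and C9-O2 breaks. O2-S7 rises to a double bond, and S7 has two oxo oxygens in the product. C6-C9 rises to a double bond. C3-C6, a triple bond in the reactant, is a double bond in the product, and C6 is the central carbon of the allene. C3 carries the sulfonyl group and the furan ring, and C9 is a terminal methylene carbon. At the saddle point the reacting atoms S7, O2, C9, C6 and C3 form a ring of five atoms.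

A barrier is counted from the reactant at its lowest located minimum; nothing was optimised in a solvent model: the gas-phase geometries are kept, and the energy in such a model is computed on them as they are; the barriers told here are electronic energies, all at B3LYP-D3(BJ)/def2-SVP.

For this step the calculation gives a barrier of 35.0 kcal/mol in the gas phase and of 33.5 kcal/mol in a conductor-like polarizable continuum model of acetonitrile; the shift with the change of medium is -1.5 kcal/mol.

With 79 steps of this class counted, the median of the shifts is -1.9 kcal/mol, and -3.1 kcal/mol to -1.3 kcal/mol is the span of eight in ten; this step is one of the counted; it lies within that span.

As for a further step of this class, the estimate of the barrier in the conductor-like model of acetonitrile is the value in the gas phase less 1.9 kcal/mol; the margin that goes with the estimate is 1.2 kcal/mol, the farthest that the span runs from its median; the margin is on the shift alone, not on how true the continuum model is; with 1.2 kcal/mol of margin on 1.9 kcal/mol, eight cases of ten share the sign of the shift, while its size runs from -3.1 kcal/mol to -1.3 kcal/mol.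

Carried out on this step, the rule gives 35.0 kcal/mol less 1.9 kcal/mol, that is 33.1 kcal/mol; the barrier computed in the conductor-like model of acetonitrile is 33.5 kcal/mol, a distance of 0.4 kcal/mol, inside the margin; had nothing been taken off, 1.5 kcal/mol would lie between the two.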